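Groups first, as drawn: one bridgehead carries an acetoxymethyl group, and the alkene next to it carries a cyano group on each of its carbons: `CC(=O)OC[C@:4]12[CH:8]=[CH:3][C@H:10]([CH2:5][CH2:1]1)[C:6](C#N)=[C:7]2C#N>>CC(=O)OC[c:4]1[cH:8][cH:3][cH:10][c:6](C#N)[c:7]1C#N.[CH2:5]=[CH2:1]`. As drawn, from left to right, this step is a retro-Diels-Alder loss of an alkene from a bicyclooctadiene to an arene. The reactant `CC(=O)OC[C@:4]12[CH:8]=[CH:3][C@H:10]([CH2:5][CH2:1]1)[C:6](C#N)=[C:7]2C#N` has two bridgeheads, C4 and C10, joined by three two-carbon bridges. C4 has no hydrogen: its four bonds go to C1, C7, C8 and the methylene of the acetoxymethyl group. C10 bears one hydrogen and is bonded to C3, C5 and C6. One bridge is the C8-C3 alkene, with a hydrogen on each carbon. The second is the C6-C7 alkene, with C7 bonded to C4 and C6 bonded to C10; its cyano groups sit on those two carbons. The third is saturated: C1 on C4, C5 on C10, both methylene carbons with nothing else on them, linked by C5-C1. Any two bridges close a six-membered ring through the bridgeheads, so the drawing holds three such rings. Two bonds break: C4-C1 and C10-C5. The saturated bridge leaves as ethene, `[CH2:5]=[CH2:1]`, and C5-C1 rises to a double bond. C4-C8, C4-C7, C3-C10 and C10-C6 are single as drawn, and each gains double-bond character in the ring that remains. C8-C3 and C6-C7 are double as drawn and end up as bonds of that ring. No hydrogen moves, and the ester and the cyano groups take no part in the bond changes. What is new in `CC(=O)OC[c:4]1[cH:8][cH:3][cH:10][c:6](C#N)[c:7]1C#N` is the benzene ring, where C4 bears the acetoxymethyl group, C7 and C6 bear the cyano groups, and C8, C3 and C10 bear one hydrogen each.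

Geometries from B3LYP-D3(BJ)/def2-SVP; on them electronic energies in the gas phase, barriers from the reactant at its lowest located minimum. From B3LYP-D3(BJ)/def2-SVP to B3LYP-D3(BJ)/def2-TZVP this step's barrier goes from 30.4 kcal/mol to 27.6 kcal/mol: by -2.8 kcal/mol. In its class, 78 steps computed alike, the same change comes to -2.5 kcal/mol in the median and to between -2.8 kcal/mol and -2.1 kcal/mol in eight of ten: this step lies at the lower edge of that span. For a next step of this class computed alike: add the class's median to the barrier at B3LYP-D3(BJ)/def2-SVP and allow for 0.4 kcal/mol: so near the sum came to the barrier at B3LYP-D3(BJ)/def2-TZVP in eight of ten or more of these steps. For this step too the sum came within the allowance: 27.9 kcal/mol, 0.3 kcal/mol from its barrier at B3LYP-D3(BJ)/def2-TZVP. This step's barrier is better taken from ωB97M-V/def2-TZVP, which on the same geometries gives 37.0 kcal/mol.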